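Take `C[B:9](C)[CH2:6][C:4](C1CCCC1)=[O:7]>>C[B:9](C)[O:7][C:4](C1CCCC1)=[CH2:6]` and ask which bonds have to be made and broken: B9-O7 has to be made and B9-C6 has to be broken. As drawn, from left to right, this step is a 1,3-shift of boron from carbon to oxygen in an alpha-boryl ketone.

The reactant, `C[B:9](C)[CH2:6][C:4](=[O:7])C1CCCC1`, is a ketone with a different group on each side of its carbonyl. The carbonyl carbon is C4, and its oxygen, O7, has a double bond to C4 and nothing else. On one side C4 bears a cyclopentyl group. That group is a saturated ring of five carbons, and none of its bonds stands among those that change. On the other side C4 bears C6, a methylene carbon with two hydrogens. The remaining bond of C6 goes to B9, which links the boron to the ketone through that one carbon. B9 also bears two methyl groups, which gives it three carbon neighbours in all. No atom carries a formal charge as drawn. The atoms C6, C4 and O7 make a chain of three, with B9 sitting at the C6 end on the left of the reaction.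

The product, `[CH2:6]=[C:4]([O:7][B:9](C)C)C1CCCC1`, is a boron enolate. Its new bond is B9-O7, and B9 now bears O7 and the same two methyl groups. C4-O7 drops to a single bond and C6-C4 rises to a double bond. C6 is now a methylene end with its two hydrogens, and C4 bears O7, C6 and the cyclopentyl group.

Counted from the reactant at its lowest located minimum: electronic energies, gas phase, geometries from B3LYP-D3(BJ)/def2-SVP throughout. The barrier of this step: 11.8 kcal/mol at B3LYP-D3(BJ)/def2-SVP; 13.3 kcal/mol at B3LYP-D3(BJ)/def2-TZVP; the move, +1.5 kcal/mol. Its class, 50 steps computed alike, has a median of +1.4 kcal/mol for that change, with eight of ten from +0.7 kcal/mol to +1.7 kcal/mol: this step lies inside that span. What to allow for on a next step of this class computed alike: 0.7 kcal/mol around the barrier at B3LYP-D3(BJ)/def2-SVP with the class's median added, as in eight of ten or more of these steps. For this step too the sum came within the allowance: 13.2 kcal/mol, 0.1 kcal/mol from its barrier at B3LYP-D3(BJ)/def2-TZVP; taken as it is, the barrier at B3LYP-D3(BJ)/def2-SVP misses that at B3LYP-D3(BJ)/def2-TZVP by 1.5 kcal/mol; this step is itself among the 50 steps counted.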